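`O=[c:1]1[o:8][n:5][c:3](-[c:7]2ccccc2-c2cccnc2)[o:4]1`

C3 carries a benzene ring, joined through its carbon C7. The ring carbon next to C7 on one side carries a pyridine ring, attached at the carbon next but one to the pyridine nitrogen. The ring carbon next to C7 on the other side carries hydrogen. C3 itself stands in the dioxazolone ring of the reactant, `O=[c:1]1[o:8][n:5][c:3](-[c:7]2ccccc2-c2cccnc2)[o:4]1`, between N5 and O4. That is all the reacting atoms bear: one aryl group on C3, with a further ring beside its point of attachment.

Which atoms make up the ring that carries this group? The ring of the reactant has five members: C1, O8, N5, C3 and O4 in that order, closing from O4 back to C1. C1 stands between the two ring oxygens and carries the carbonyl oxygen, which has no label of its own. O8 and N5 are bonded to each other. N5 and the two ring oxygens carry no substituent.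

What does the drawing make of this molecule? The whole step reads `O=[c:1]1[o:8][n:5][c:3](-[c:7]2ccccc2-c2cccnc2)[o:4]1>>O=[C:1]=[O:8].c1cncc(-c2cccc[c:7]2[N:5]=[C:3]=[O:4])c1`. The step drawn here, read from left to right, is a loss of carbon dioxide from a dioxazolone to an isocyanate (the Lossen type).

What stands on the right-hand side? There are two molecules. One is carbon dioxide, `O=[C:1]=[O:8]`, built from C1, O8 and the unlabelled oxygen. The other is the isocyanate, `c1cncc(-c2cccc[c:7]2[N:5]=[C:3]=[O:4])c1`, in which the aryl group stands on N5 and the atoms N5, C3 and O4 form a chain.

Which bonds have to change to get from the left side to the right? C7-N5 forms, the one new bond, and it carries the aryl group from C3 over to N5. C7-C3 breaks. N5-O8 breaks, which opens the ring between its nitrogen and its oxygen. C1-O4 breaks as well, and this cut sets the carbon dioxide free. C3-O4 rises to a double bond, and so does O8-C1. That counts one bond that forms, three that break and two that rise in order.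

What stays as it was? The benzene ring and the pyridine ring keep all their atoms. The carbon next to C7 still bears the pyridine ring, so in the isocyanate that ring stands beside the carbon that carries N5.

Energies are electronic, at B3LYP-D3(BJ)/def2-SVP in the gas phase, counted from the minimum at the reactant end of the path; how far a bond has come means the share made of its change in Wiberg bond order between the path's two ends. 37.8 kcal/mol is the barrier, -49.5 kcal/mol the reaction energy. The saddle point in numbers: C7-N5 2.14 Å (bond order 0.18), C7-C3 1.53 Å (bond order 0.85), N5-O8 1.94 Å (bond order 0.35) and C1-O4 2.07 Å (bond order 0.23).

The 206 steps of its class, computed alike, have a median of 45% for how far the four forming and breaking bonds have come at the saddle point, and eight of ten lie between 44% and 46%; here it is 44% on the mean: this step lies at the lower edge of that span, within a point of its end. These steps split at their median reaction energy, -46.1 kcal/mol: the more downhill half has its saddle points at a median of 45%, the other half at 45%: within a point of each other: in this class the two halves do not part; this step is of the more downhill half. Beside two other classes computed alike, from the most downhill on, each with its median reaction energy and the median of how far the bonds have come at its saddle points: this step's class, 206 steps: -46.1 kcal/mol, 45%; a transfer of two hydrogens from an amine borane to a carbonyl group, 148 steps: -16.1 kcal/mol, 38%; a [2+2] cycloreversion of a beta-lactone to a ketene and a carbonyl compound, 164 steps: +25.2 kcal/mol, 62%. In this step's class the bonds have come within one point of the class's median in eight of ten or more of the steps: so much to allow for on a next step of the class.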